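Student: How high is the barrier for splitting `C[C:9]1(C)[NH:1][CH:3]2[CH2:4][N:6]2[NH:2]1` into `[H]/N=N/C=C` and `CC(C)=N`, and what does the transition state look like?

Tutor: Let us begin where a forecaster began who saw nothing but the drawn structures. The forecaster pictured a fragmentation in which a bicyclic molecule falls apart in a single step. The drawing shows a five-membered ring of C9, N2, N6, C3 and N1, and it shares the edge between N6 and C3 with a three-membered ring that holds C4. Three single bonds are given up: N1-C3 breaks, C4-N6 breaks and C9-N2 breaks. In the products, C3-C4 rises to a double bond, N6-N2 rises to a double bond and C9-N1 rises to a double bond.

The forecaster reasoned that opening the small ring and making a conjugated product plus an imine would push the reaction along. It reasoned that weakening three single bonds at once should keep the barrier above that of a plain ring opening. The forecaster thought that the two methyl groups on C9 would help C9 to depart, so that C9-N2 should be the most stretched bond at the transition state. The bond C4-N6 was expected to hang back somewhat, since the forecaster assumed that the vinyl end could appear only once C3 is free of N1. The forecaster judged that a step releasing energy, yet needing three bonds substantially broken, should have a central transition state.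

Now to the calculation, geometry first. At the saddle point the reacting atoms form a ring of six atoms. The bond from C9 to the hydrazine nitrogen starts with a C9-N2 distance of 1.50 Å at the reactant end of the path, and the optimised saddle point has a C9-N2 distance of 2.05 Å at the transition state. On that length, the forecast of 2.25 Å for C9-N2 is 0.20 Å longer than the calculated value. The bond from the methylene carbon to the bridgehead nitrogen starts with a C4-N6 distance of 1.50 Å at the reactant end of the path and shows a C4-N6 distance of 2.29 Å at the transition state. The forecast of 1.98 Å for C4-N6 is 0.31 Å shorter than the calculated value. The third bond goes from an N1-C3 distance of 1.44 Å at the reactant end of the path to an N1-C3 distance of 1.69 Å at the transition state.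

How far have the bonds come electronically? A word on the measure: the charges are IAO charges and the bond orders are of Wiberg's kind, in the IAO basis, at B3LYP-D3(BJ)/def2-SVP. By that measure C4-N6 stands at 75% of its change in bond order at the transition state, and C9-N2 stands at 62% of its change in bond order. For the remaining bond, N1-C3 stands at 37% of its change in bond order. Over all of them, the three breaking bonds have made 58% of their change in bond order on average. As for where the saddle point lies on the path, the blind forecast that the transition state would be central holds: the saddle point is central.

Your question on the height remains. The convention is this: energies are given in electronic energy at M06-2X/def2-TZVP//B3LYP-D3(BJ)/def2-SVP in the gas phase, unless something else is named, and a barrier is counted from the minimum at the reactant end of the path. The geometry level itself yields a barrier of 40.0 kcal/mol in electronic energy above the minimum at the reactant end of the path at B3LYP-D3(BJ)/def2-SVP in the gas phase. A second functional returns a barrier of 51.4 kcal/mol in electronic energy above the minimum at the reactant end of the path at ωB97M-V/def2-TZVP//B3LYP-D3(BJ)/def2-SVP in the gas phase. The reference value is a barrier of 52.2 kcal/mol in electronic energy above the minimum at the reactant end of the path at M06-2X/def2-TZVP//B3LYP-D3(BJ)/def2-SVP in the gas phase. Against that number, the blind forecast of 35.0 kcal/mol for the barrier in electronic energy above the minimum at the reactant end of the path at M06-2X/def2-TZVP//B3LYP-D3(BJ)/def2-SVP in the gas phase lies 17.2 kcal/mol under the calculated value.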